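For the step `OC[CH:4](O)[N+:1]#[C-:9]>>OC[CH:4](O)[C:9]#[N:1]`, what changes at the reacting atoms, how far is its barrier corrected, and what margin belongs to a further step of the same class?

On C4 of the reactant, as drawn, sit a hydroxyl group, one hydrogen and a hydroxymethyl group, and the fourth bond from C4 runs to N1 of an isocyano group. In this step a carbon-carbon bond forms and a carbon-nitrogen bond breaks; the steps of its class, steps that start from one molecule, taken from a public data set and computed anew, all share this pattern of bonds between the same elements. The sorting looks at the changing bonds and at which of them share an atom, at nothing beyond in the molecule; the members hold up to 10 non-hydrogen atoms.

The reactant is a small neutral diol: its two hydroxyl groups stand on adjacent carbons, one on C4 and one on the methylene carbon next to it. The isocyano group is drawn with a triple bond between N1 and C9, a formal positive charge on N1 and a formal negative charge on C9. N1 has two neighbours, C4 and C9. C9 is a terminal carbon: its one neighbour is N1, and it bears no hydrogen. The reacting atoms are C4, N1 and C9, and all three belong to one molecule. C4-N1 breaks and C4-C9 forms, and these two bonds share C4, whose partner changes from N1 to C9. The product is a nitrile: C4 now bears a cyano group through C9, N1 is a terminal atom bonded to C9 alone, and neither atom carries a formal charge.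

B3LYP-D3(BJ)/def2-SVP for energies, geometries and harmonic frequencies alike, an ideal gas at 298.15 K and 1 atm; in this class one molecule passes through the saddle point, and barriers count from the minimum at the reactant end of the path. To reach a free energy of activation the electronic barrier is corrected for zero-point energy, for thermal enthalpy and, through minus the temperature times its change, for entropy. In electronic energy the barrier is 36.1 kcal/mol, in free energy 35.0 kcal/mol: this step's correction comes to -1.1 kcal/mol. Over 135 counted steps of the class: a median correction of -1.6 kcal/mol, -3.1 kcal/mol to -0.2 kcal/mol for four in five; this step's correction lies inside that range. The rule to carry over: electronic barrier less 1.6 kcal/mol gives the barrier in free energy, within 1.5 kcal/mol for at least four in five counted steps. The rule's answer for this step is 34.5 kcal/mol, the calculated barrier 35.0 kcal/mol; they part by 0.5 kcal/mol: inside the margin.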